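In `C/[N+:2]([O-:8])=[CH:7]/c1cccs1`, N2 carries a methyl group and a positive formal charge, O8 bears the negative charge, and C7 carries a thiophene ring. In `C/[CH:9]=[CH:3]/OC(F)(F)F`, C3 carries the trifluoromethoxy group and C9 carries a methyl group. The product is `C[N:2]1[O:8][C@H:9](C)[C@@H:3](OC(F)(F)F)[C@H:7]1c1cccs1`, a ring of five atoms built from N2, O8, C9, C3 and C7. C7-C3 and O8-C9 are the two new bonds. C7-N2 drops to a single bond, and C3-C9 drops to a single bond. The step drawn here, read from left to right, is a 1,3-dipolar cycloaddition of a nitrone to an alkene. At the transition state the reacting atoms form a ring of five atoms, and its shape is endo, with the methyl group as the reference.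

The forecaster reasoned that the trifluoromethoxy group would leave the alkene without strong activation. It reasoned that a trans-disubstituted alkene should react sluggishly and that substituents on both reacting carbons should push the barrier up. The thiophene ring was thought to help the transition state mildly through conjugation. The forecaster reasoned that turning the carbon-carbon pi bond and the nitrone pi system into two sigma bonds should release energy. Loss of conjugation between the nitrone and the thiophene ring should reduce that gain. The three adjacent stereocentres of the ring should reduce it as well.

Energies are given in electronic energy at ωB97M-V/def2-TZVP//B3LYP-D3(BJ)/def2-SVP in the gas phase, unless something else is named, and a barrier is counted from the complex of the two partners. For the saddle point the calculation gives a barrier in electronic energy above the complex of the two partners at ωB97M-V/def2-TZVP//B3LYP-D3(BJ)/def2-SVP in the gas phase that comes to 27.5 kcal/mol. The blind forecast of 20.0 kcal/mol for the barrier in electronic energy above the complex of the two partners at ωB97M-V/def2-TZVP//B3LYP-D3(BJ)/def2-SVP in the gas phase was 7.5 kcal/mol too low.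

Zero-point energy is the first term to enter, with a barrier in electronic energy with zero-point energy above the complex of the two partners at ωB97M-V/def2-TZVP//B3LYP-D3(BJ)/def2-SVP in the gas phase that comes to 27.9 kcal/mol. Enthalpy comes next, with a barrier in enthalpy above the complex of the two partners at ωB97M-V/def2-TZVP//B3LYP-D3(BJ)/def2-SVP in the gas phase that comes to 26.6 kcal/mol. Free energy then enters with a barrier in free energy (harmonic, 1 atm) above the complex of the two partners at ωB97M-V/def2-TZVP//B3LYP-D3(BJ)/def2-SVP in the gas phase that comes to 32.1 kcal/mol. The treatment of low modes after Grimme gives each vibration an entropy between that of a harmonic oscillator and that of a free rotor, the softer the vibration the closer to the rotor, while zero-point energy and enthalpy stay harmonic. This treatment delivers a barrier in free energy (low modes after Grimme, 1 atm) above the complex of the two partners at ωB97M-V/def2-TZVP//B3LYP-D3(BJ)/def2-SVP in the gas phase that comes to 30.3 kcal/mol. For the remaining change, the standard state, the harmonic route arrives at a barrier in free energy (harmonic, 1 M) above the complex of the two partners at ωB97M-V/def2-TZVP//B3LYP-D3(BJ)/def2-SVP in the gas phase that comes to 32.1 kcal/mol, and the low-mode route arrives at a barrier in free energy (low modes after Grimme, 1 M) above the complex of the two partners at ωB97M-V/def2-TZVP//B3LYP-D3(BJ)/def2-SVP in the gas phase that comes to 30.3 kcal/mol.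

The level of theory can be varied while the geometries stay fixed. On the geometries optimised at B3LYP-D3(BJ)/def2-SVP, the saddle point's and those of the minima on both sides, the barrier in electronic energy above the complex of the two partners in the gas phase comes to 25.2 kcal/mol at B3LYP-D3(BJ)/def2-SVP, 26.4 kcal/mol at M06-2X/6-311+G(d,p), 26.2 kcal/mol at ωB97X-D/def2-SVP and 27.5 kcal/mol at ωB97M-V/def2-TZVP. Seen from the geometry's own level, going from B3LYP-D3(BJ)/def2-SVP to M06-2X/6-311+G(d,p)//B3LYP-D3(BJ)/def2-SVP, in electronic energy in the gas phase, raises the barrier, counted from the complex of the two partners, by 1.2 kcal/mol. In the same comparison, going from B3LYP-D3(BJ)/def2-SVP to ωB97X-D/def2-SVP//B3LYP-D3(BJ)/def2-SVP, in electronic energy in the gas phase, moves the barrier, counted from the complex of the two partners, by 1.0 kcal/mol, which counts as about the same.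

Solvent enters through two continuum models for each of two media. In the first medium, going from the gas phase to a conductor-like polarizable continuum model of acetonitrile at B3LYP-D3(BJ)/def2-SVP, in electronic energy, raises the barrier, counted from the complex of the two partners, by 1.2 kcal/mol. With the second model of that medium, going from the gas phase to the SMD (solvation model based on density) continuum model of acetonitrile at B3LYP-D3(BJ)/def2-SVP, in electronic energy, moves the barrier, counted from the complex of the two partners, by 0.6 kcal/mol, which counts as about the same. In the second medium, going from the gas phase to a conductor-like polarizable continuum model of toluene at B3LYP-D3(BJ)/def2-SVP, in electronic energy, moves the barrier, counted from the complex of the two partners, by 0.6 kcal/mol, which counts as about the same. With the second model of that medium, going from the gas phase to the SMD (solvation model based on density) continuum model of toluene at B3LYP-D3(BJ)/def2-SVP, in electronic energy, moves the barrier, counted from the complex of the two partners, by 0.4 kcal/mol, which counts as about the same.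

The step then leads to the product. The calculation finds a reaction energy in electronic energy between the minima at the two ends of the path at B3LYP-D3(BJ)/def2-SVP in the gas phase that comes to -14.5 kcal/mol. The step has a reaction energy in electronic energy between the minima at the two ends of the path at ωB97M-V/def2-TZVP//B3LYP-D3(BJ)/def2-SVP in the gas phase that comes to -23.8 kcal/mol. The blind forecast of -21.0 kcal/mol for the reaction energy in electronic energy between the minima at the two ends of the path at ωB97M-V/def2-TZVP//B3LYP-D3(BJ)/def2-SVP in the gas phase was 2.8 kcal/mol too high.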